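The bonds to make and break sit in this drawing, `CCO[C:8]1=[C:4](Cl)[C@@H:7]2CC[C@H:1]1[C:2]2=[O:9]>>CCO[C:8]1=[CH:1]CC[CH:7]=[C:4]1Cl.[C-:2]#[O+:9]`: C7-C2 and C1-C2 have to break, and no two atoms that stood apart are joined. The step drawn here, read from left to right, is a cheletropic loss of carbon monoxide from a cyclic ketone to a diene.

The reactant, `CCO[C:8]1=[C:4](Cl)[C@@H:7]2CC[C@H:1]1[C:2]2=[O:9]`, is a bridged bicyclic ketone: a six-membered carbon ring with a one-carbon carbonyl bridge across it. That bridge is C2, double-bonded to O9, and it joins C1 to C7. C4 and C8 are the alkene carbons of the reactant; C8 carries an ethoxy group and C4 a chlorine. C1 and C7 are the ring-junction carbons, each with one hydrogen.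

Two molecules stand on the product side. The diene `CCO[C:8]1=[CH:1]CC[CH:7]=[C:4]1Cl` has one six-membered ring with two double bonds in it, and `[C-:2]#[O+:9]` is carbon monoxide, made up of C2 and O9. In the ring, C7-C4 rises to a double bond and C8-C1 rises to a double bond, while C4-C8 drops to a single bond. Each of C1 and C7 has only single bonds in the reactant and is an alkene carbon in the diene. C2-O9 rises to a triple bond, drawn with a negative charge on C2 and a positive charge on O9.

For both reaction energies the reactant side's energy is taken off the product side's: a difference between the separate, relaxed molecules of the two sides; the geometries, the harmonic frequencies and the energies all come from one level, B3LYP-D3(BJ)/def2-SVP in the gas phase; throughout this class one molecule becomes two; free energies are for ideal gases at 298.15 K, each species at 1 atm. This step's reaction energy is 10.2 kcal/mol in electronic energy and -4.4 kcal/mol in free energy: a correction of -14.6 kcal/mol. One molecule ends as two, so vibration has turned into free motion: the entropy term alone comes to -11.9 kcal/mol; zero-point energy and thermal enthalpy make up the other -2.7 kcal/mol of the correction. Leaving the class aside and counting all 8,144 computed steps in which one molecule becomes two, none larger than 24 non-hydrogen atoms, the corrections have their median at -15.1 kcal/mol; -17.1 kcal/mol to -13.3 kcal/mol holds four in five; for a similar step of a class not counted here: take 15.1 kcal/mol off its electronic reaction energy; margin 2.0 kcal/mol. The margin is too narrow for some kinds of splitting, though, which take off about 18 kcal/mol. For the 454 steps counted in this class alone the correction has a median of -14.8 kcal/mol and spans -15.3 kcal/mol to -14.1 kcal/mol in four cases of five; this step's own correction lies inside that range. Knowing the class sharpens the estimate: take 14.8 kcal/mol off the electronic reaction energy of a further step to reach the one in free energy, margin 0.7 kcal/mol, that range's farthest reach from its median; the margins told here describe the correction's spread, not the reaction energy's accuracy. On this step the coarser rule gives -4.9 kcal/mol against -4.4 kcal/mol computed: 0.5 kcal/mol apart, inside the coarser rule's margin of 2.0 kcal/mol. Worked with the class's median, 10.2 kcal/mol less 14.8 kcal/mol comes to -4.6 kcal/mol, 0.2 kcal/mol from the computed -4.4 kcal/mol, inside the class's margin of 0.7 kcal/mol; on this step the class's rule is the closer of the two.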